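I start with the two molecules as drawn. On one side stands `O=C(C(F)(F)F)[C:5]#[N+:9][S-:1]`: C5 carries a trifluoroacetyl group and a triple bond to N9, and N9 carries S1, with the formal plus charge on N9 and the formal minus charge on S1. On the other side stands `C[C:7](c1cccs1)=[O:3]`: C7 carries a methyl group and a thiophene ring, and it has a double bond to O3.

The step as drawn is `O=C(C(F)(F)F)[C:5]#[N+:9][S-:1].C[C:7](c1cccs1)=[O:3]>>C[C@@:7]1(c2cccs2)[C:5](C(=O)C(F)(F)F)=[N:9][S:1][O:3]1`. Two bonds form, C5-C7 and S1-O3, joining carbon to carbon and sulfur to oxygen. C7-O3 drops to a single bond. C5-N9 is drawn as a double bond in the product. The product holds a five-membered ring. The step drawn here, read from left to right, is a 1,3-dipolar cycloaddition of a nitrile sulfide to a carbonyl group. This way round is one of two ways in which these two partners could add; calculation alone does not settle which way such partners take in an experiment.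

Now the questions I ask of any computed barrier. How high is the climb to the saddle point? From what starting point is that height counted? How far does the number move when the same structures are given their energies by another method? And where does the step end?

For what comes next, the level is ωB97M-V/def2-TZVP//B3LYP-D3(BJ)/def2-SVP in the gas phase, the energies are given in electronic energy and a barrier is counted from the separated molecules, unless something else is named. The saddle point of this step stands at a barrier of 18.3 kcal/mol above the separated molecules, in electronic energy at ωB97M-V/def2-TZVP//B3LYP-D3(BJ)/def2-SVP in the gas phase.

The two partners also form a complex at the reactant end of the path, and that gives a second place to start counting. The same saddle point also has a barrier of 24.7 kcal/mol above the complex of the two partners, in electronic energy at ωB97M-V/def2-TZVP//B3LYP-D3(BJ)/def2-SVP in the gas phase. Anyone planning work around a quoted figure has to ask which of these two zeros it uses. The distance between the two zeros can also be read on the method that produced the geometries. Counted from the complex of the two partners the barrier in electronic energy at B3LYP-D3(BJ)/def2-SVP in the gas phase is 9.9 kcal/mol higher than counted from the separated molecules. One caution: in a basis of this size each partner borrows the other's basis functions once the two are close, which lowers the complex and the transition state by a few kcal/mol against the separated molecules (basis-set superposition).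

Now keep the structures as they are and change only the method that assigns their energies. On the geometries optimised at B3LYP-D3(BJ)/def2-SVP, the saddle point's and those of the minima on both sides, the barrier in electronic energy above the separated molecules in the gas phase comes to 15.6 kcal/mol at B3LYP-D3(BJ)/def2-SVP, 19.6 kcal/mol at M06-2X/6-311+G(d,p), 19.6 kcal/mol at M06-2X/6-31G(d), 22.7 kcal/mol at ωB97X-D/def2-TZVP and 18.3 kcal/mol at ωB97M-V/def2-TZVP. Three of those methods can be set directly against the geometry's own. Going from B3LYP-D3(BJ)/def2-SVP to M06-2X/6-31G(d)//B3LYP-D3(BJ)/def2-SVP, in electronic energy in the gas phase, raises the barrier, counted from the separated molecules, by 4.0 kcal/mol. Going from B3LYP-D3(BJ)/def2-SVP to M06-2X/6-311+G(d,p)//B3LYP-D3(BJ)/def2-SVP, in electronic energy in the gas phase, raises the barrier, counted from the separated molecules, by 4.0 kcal/mol. Going from B3LYP-D3(BJ)/def2-SVP to ωB97X-D/def2-TZVP//B3LYP-D3(BJ)/def2-SVP, in electronic energy in the gas phase, raises the barrier, counted from the separated molecules, by 7.1 kcal/mol.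

That leaves the far end of the path, where the ring stands closed. The path ends with a reaction energy that comes to -4.2 kcal/mol between the minima at the two ends of the path, in electronic energy at B3LYP-D3(BJ)/def2-SVP in the gas phase. It also shows a reaction energy that comes to -21.2 kcal/mol between the minima at the two ends of the path, in electronic energy at ωB97M-V/def2-TZVP//B3LYP-D3(BJ)/def2-SVP in the gas phase.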